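`CN(C)C(=O)[C:8](/[CH:5]=[CH:6]\[CH:9]=[CH2:7])=[O:1]`

Let us read the board from the left. On C8 sits the dimethylamide group, and C8 also carries the carbonyl oxygen O1 and the chain C5, C6, C9, C7. That chain bears no other substituent, and C7 is a methylene end. Here is the step as we draw it: `CN(C)C(=O)[C:8](/[CH:5]=[CH:6]\[CH:9]=[CH2:7])=[O:1]>>CN(C)C(=O)[C:8]1=[CH:5][CH:6]=[CH:9][CH2:7][O:1]1`. Reading across the arrow, C7-O1 forms. C8-O1 drops to a single bond, C5-C8 rises to a double bond, C6-C5 drops to a single bond, C9-C6 rises to a double bond and C7-C9 drops to a single bond. The ring in the drawn product has six members. As drawn, from left to right, this step is a 6 pi electrocyclic ring closure.

What would one expect from these structures alone? The forecaster reasoned that the electrons would reorganise in a cycle, in time with the new bond. It concluded that no intermediate should appear, and that the path would run in one stage through a single transition state. The forecaster thought the amide on C8 would matter only modestly. It argued that the amide would lower the energy of the carbonyl pi system and, mistakenly, that it would make O1 somewhat more willing to act as the nucleophilic end toward C7; in fact this electron-withdrawing group makes O1 less nucleophilic. The forecaster assumed that reaching the closing geometry would cost some conjugation, and it judged this cost the main source of the barrier. That barrier should lie below the one for the all-carbon version, and the step should be close to thermoneutral or mildly downhill. The forecaster guessed a figure for the barrier on these lines. The forecaster concluded that the transition state would be central, at an intermediate carbon-oxygen distance.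

Now we walk the path from the reactant end. The level is B3LYP-D3(BJ)/def2-SVP in the gas phase and the energies are given in electronic energy, unless something else is named; a barrier is counted from the minimum at the reactant end of the path. Bond orders are Wiberg bond orders in the IAO basis and charges are IAO charges. Let us watch C7-O1: at 23% of the stretch of the path in which the bonds change the electronic energy at B3LYP-D3(BJ)/def2-SVP in the gas phase is 12.9 kcal/mol above the minimum at the reactant end of the path, with C7-O1 at 2.17 Å (bond order 0.19).

Where does the transition state lie? The transition state lies at 46% of the stretch of the path in which the bonds change. The blind forecast that the transition state would be central does not hold: judged by how far the bond changes have come, the transition state is early.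

How high is the pass? The calculation gives a 15.5 kcal/mol barrier in electronic energy above the minimum at the reactant end of the path at ωB97M-V/def2-TZVP//B3LYP-D3(BJ)/def2-SVP in the gas phase. Beside it stands a 15.2 kcal/mol barrier in electronic energy above the minimum at the reactant end of the path at B3LYP-D3(BJ)/def2-SVP in the gas phase. The blind forecast of 22.0 kcal/mol for the barrier in electronic energy above the minimum at the reactant end of the path at B3LYP-D3(BJ)/def2-SVP in the gas phase lies 6.8 kcal/mol over the calculated value.

As for the shape of the path, the blind forecast that the path would run in one stage holds: along the path the bonds change in one stage.

Back at C7-O1, at 100% of the stretch of the path in which the bonds change the electronic energy at B3LYP-D3(BJ)/def2-SVP in the gas phase is 0.9 kcal/mol above the minimum at the reactant end of the path, with C7-O1 at 1.49 Å (bond order 0.88). At 100% of that stretch the path is not yet at its end: the energy there lies 5.1 kcal/mol above the minimum at the product end of the path. The step comes out with a -4.2 kcal/mol reaction energy in electronic energy between the minima at the two ends of the path at B3LYP-D3(BJ)/def2-SVP in the gas phase.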